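Notes to self on this step, starting at the reactant end of the path, with every bond still as drawn in the reactant: `CCOC(=O)/[C:9](=[CH:4]/[CH-:7][N+]#[C:8]C)[CH3:5]>>CCOC(=O)[C:9](/[CH:4]=[CH:7]\N=[CH:8]\C)=[CH2:5]`.

Housekeeping for later: the bond orders are of Wiberg's kind, in the IAO basis.

Reading the left side along the chain: C9 carries the ethyl ester group and the methyl carbon C5, and a double bond joins C9 to C4. C4 is bonded to C7, which bears the formal negative charge. C7 is bonded to a nitrogen with the formal positive charge, and that nitrogen is triple-bonded to C8, which carries a methyl group. H5 is one of the three hydrogens on C5.

Reading the right side: C5 is a methylene end, double-bonded to C9 and keeping two hydrogens. C9 has the ester group and a single bond to C4. C4 and C7 share a double bond, C7 goes on to the nitrogen, and the nitrogen is double-bonded to C8, which holds the former H5 and the methyl group.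

The step drawn here, read from left to right, is a [1,6] shift of hydrogen from a methyl group, cis to the dipole on the far carbon of the vinyl group, to the nitrile carbon of a C-vinyl nitrile ylide, giving a 2-azatriene.

Counting along the chain from C5 through C9, C4, C7 and the nitrogen to C8 gives six atoms. H5-C8 forms and H5-C5 breaks. In the drawing, C5-C9 rises to a double bond, C9-C4 drops to a single bond, and C4-C7 rises to a double bond.

Convention for the energies: unless something else is named, an energy here is an electronic energy at B3LYP-D3(BJ)/def2-SVP in the gas phase and a barrier is counted from the minimum at the reactant end of the path.

Where does the transition state lie along the path? 56% of the stretch of the path in which the bonds change lies before the transition state.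

And how far have the forming and breaking bonds changed there? The two forming and breaking bonds have made 43% of their change in bond order at the transition state, on average: by that measure (under 40% early, over 60% late) it is central; where it lies on the way, in per cent of the stretch, is another measure.

The atom to look at is H5, with C5 and C8 as its two partners. Once 56% of the stretch of the path in which the bonds change lies behind, the electronic energy at B3LYP-D3(BJ)/def2-SVP in the gas phase has come to 11.9 kcal/mol above the minimum at the reactant end of the path; H5-C8 measures 1.42 Å (bond order 0.39), H5-C5 measures 1.30 Å (0.54).

How high is the climb? The calculation puts it at a barrier of 11.9 kcal/mol in electronic energy above the minimum at the reactant end of the path at B3LYP-D3(BJ)/def2-SVP in the gas phase. Right beside it goes a barrier of 13.2 kcal/mol in electronic energy above the minimum at the reactant end of the path at ωB97M-V/def2-TZVP//B3LYP-D3(BJ)/def2-SVP in the gas phase.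

For the record of the path's shape: along the path the bonds change in one stage.

Now H5 once more, with its partners C8 and C5. Once 96% of the stretch of the path in which the bonds change lies behind, the electronic energy at B3LYP-D3(BJ)/def2-SVP in the gas phase has come to 1.9 kcal/mol below the minimum at the reactant end of the path; H5-C8 measures 1.11 Å (bond order 0.86), H5-C5 measures 1.99 Å (0.05).

The path goes on beyond the point at 96% of that stretch: the energy there is still 11.0 kcal/mol above the minimum at the product end of the path. For the step as a whole, the calculation has a reaction energy that comes to -12.9 kcal/mol in electronic energy between the minima at the two ends of the path at B3LYP-D3(BJ)/def2-SVP in the gas phase. This step's reaction energy is better taken from ωB97M-V/def2-TZVP, which on the same geometries gives -20.8 kcal/mol.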